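The reaction is `C[C@@H:9]([OH:3])[C@@H:4](O)[CH:8]=[O:7]>>C[CH:9]=[O:3].O/[CH:4]=[CH:8]\[OH:7]`. Sorted by what happens to the bonds, this step stands with steps that start from one molecule, from two public data sets, recomputed at one level, in which likewise a hydrogen-oxygen bond forms, a carbon-carbon bond breaks, a hydrogen-oxygen bond breaks, a carbon-carbon single bond becomes a double bond, a carbon-oxygen single bond becomes a double bond and a carbon-oxygen double bond becomes a single bond. For the class it counts which bonds change and which of them share an atom, nothing else in the molecule; no member has more than 10 non-hydrogen atoms.

One bond has to be made: O7-H3 forms. Two have to go: O3-H3 breaks, and C9-C4 breaks. Three further bonds change order: C9-O3 rises to a double bond, C4-C8 rises to a double bond, and C8-O7 drops to a single bond. The reactant is a dihydroxy aldehyde of four carbons. C8 is the aldehyde carbon, carrying one hydrogen and double-bonded to O7. C4, bonded to C8, carries a hydrogen and a hydroxyl group. C9 carries a hydrogen, a methyl group and the hydroxyl oxygen O3, and H3 is the hydrogen on O3. C4 and C9 are both stereocentres as drawn. At the saddle point the reacting atoms form a ring of six atoms: C9, O3, H3, O7, C8 and C4. Two molecules result. One is acetaldehyde, in which C9 bears the methyl group, one hydrogen and the new carbonyl oxygen O3. The other is an enediol, in which C4 and C8 each bear one hydrogen and one hydroxyl group across the new double bond, with the two hydroxyl groups cis as drawn and the former H3 now on O7.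

Both barriers count from the minimum at the reactant end of the path, at B3LYP-D3(BJ)/def2-SVP, with geometries and harmonic frequencies of that level, as an ideal gas at 298.15 K and 1 atm; in this class one molecule passes through the saddle point. The Gibbs free energy of activation is the electronic barrier plus the changes in zero-point energy and thermal enthalpy, plus the entropy term, which is minus the temperature times the change in entropy. This step's barrier goes from 29.6 kcal/mol in electronic energy to 25.7 kcal/mol in free energy: by -3.9 kcal/mol. In the 31 steps counted for this class the median correction is -3.6 kcal/mol, four in five from -4.3 kcal/mol to -1.4 kcal/mol; this step's correction lies inside that range. With 3.6 kcal/mol taken off, the electronic barrier met the barrier in free energy within 2.2 kcal/mol in at least four of five counted steps; the same serves for a further step of the class. Applied here the rule yields 26.0 kcal/mol, the calculation 25.7 kcal/mol; that leaves 0.3 kcal/mol, which is inside the margin.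

How often such an estimate holds was counted on some computed cases of the class; for further cases it may hold less often.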